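`C/[CH:9]=[CH:8]\[CH2:5][O:3]/[CH:4]=[CH:6]/C#N`

I start with the ring. Six atoms carry every change: O3, C4, C6, C9, C8, C5. In the reactant `C/[CH:9]=[CH:8]\[CH2:5][O:3]/[CH:4]=[CH:6]/C#N` five links of that ring are already drawn. O3 is joined to C4 and to C5. C4 is doubly bonded to C6, which bears the cyano group. C5 is a methylene joined to C8, and C8 is doubly bonded to C9, which bears a methyl group. The open link is between C6 and C9.

Now the product, `C[C@H:9]([CH:8]=[CH2:5])[C@@H:6](C#N)[CH:4]=[O:3]`. I compare it with the reactant, bond by bond. C6-C9 forms. O3-C5 breaks. C4-O3 rises to a double bond, so an aldehyde appears. C5-C8 rises to a double bond, so a vinyl group appears. C6-C4 drops to a single bond. C8-C9 drops to a single bond. One bond forms, one breaks, four change their order. At the transition state the six reacting atoms form a chair.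

My questions are these. Where do the atoms stand at the start of the stretch? Where on the path does the transition state lie? Which of the two sigma bonds changes ahead of the other? How high is the barrier?

I fix my conventions and then move. For the energies, unless something else is named, an energy here is an electronic energy at B3LYP-D3(BJ)/def2-SVP in the gas phase, and a barrier is counted from the minimum at the reactant end of the path. For the bonds, the bond orders are of Wiberg's kind, in the IAO basis and the charges are IAO charges.

I enter at the reactant end and look at the open link of the ring and at the ether bond. In the calculation, 2% into the stretch of the path in which the bonds change, the electronic energy at B3LYP-D3(BJ)/def2-SVP in the gas phase stands at 12.7 kcal/mol above the minimum at the reactant end of the path; C6-C9 is 2.78 Å long (bond order 0.03), O3-C5 is 1.51 Å long (0.84).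

Next I want the top of the path. For its place, the transition state lies at 41% of the stretch of the path in which the bonds change. I look at the same two bonds there, and 41% into the stretch of the path in which the bonds change, the electronic energy at B3LYP-D3(BJ)/def2-SVP in the gas phase stands at 25.5 kcal/mol above the minimum at the reactant end of the path; C6-C9 is 2.47 Å long (bond order 0.24), O3-C5 is 2.04 Å long (0.33).

Now the sequence of the two sigma bonds. The computed bond orders settle it: along the path C6-C9 lags behind O3-C5. I want a mark for each bond on the path. O3-C5 is half changed at 32% of the stretch of the path in which the bonds change. C6-C9 is half changed at 62% of that stretch.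

I go on to the product end. There I look at the new carbon-carbon link and at the gap between oxygen and the methylene carbon. The computed path shows that 98% into the stretch of the path in which the bonds change, the electronic energy at B3LYP-D3(BJ)/def2-SVP in the gas phase stands at 2.6 kcal/mol above the minimum at the reactant end of the path; C6-C9 is 1.71 Å long (bond order 0.84), O3-C5 is 2.53 Å long (0.03).

Is there any halt between the two ends? On that, the path has a single stage.

The height remains. The calculation gives a barrier of 25.5 kcal/mol in electronic energy above the minimum at the reactant end of the path at B3LYP-D3(BJ)/def2-SVP in the gas phase. On the same geometries, a second level yields a barrier of 31.0 kcal/mol in electronic energy above the minimum at the reactant end of the path at ωB97M-V/def2-TZVP//B3LYP-D3(BJ)/def2-SVP in the gas phase.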